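The question is which bonds change, and between which named atoms, in the step `CC[S:7]([CH2:2][CH3:5])=[N:1]C(=O)C1OCCO1>>[CH2:5]=[CH2:2].CC[S:7][NH:1]C(=O)C1OCCO1`, and how this step stands within its class. H5-N1 has to be made, and H5-C5 and C2-S7 have to be broken. As drawn, from left to right, this step is a syn elimination of a sulfilimine over five centres, the nitrogen taking the beta hydrogen, giving an alkene and a sulfenamide.

The reactant `CC[S:7]([CH2:2][CH3:5])=[N:1]C(=O)C1OCCO1` is a sulfilimine with S7 at its centre. S7 carries two ethyl groups and is drawn with a double bond to N1. One of these ethyl groups is the reacting one: C2 is its methylene carbon, bonded to S7, and C5 is its methyl carbon, which bears H5. The other substituent on N1 is an acyl group, bonded through its carbonyl carbon. That carbonyl carbon is bonded to a ring carbon standing between two oxygens, in a five-membered ring of three carbons and two oxygens.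

Two molecules stand on the product side. One is the alkene `[CH2:5]=[CH2:2]`, made of C2 and C5, each with two hydrogens. C5-C2 rises to a double bond. The other is the sulfenamide `CC[S:7][NH:1]C(=O)C1OCCO1`. In it H5 has passed from C5 to N1, which bears the former H5, the acyl group and S7. S7 is bonded to the remaining ethyl group and to N1, and the sulfur-nitrogen bond, drawn double in the reactant, is drawn single here.

The energies are electronic, in the gas phase; by reaction energy is meant the difference between the separate, relaxed molecules of the two sides; the geometries come from B3LYP-D3(BJ)/def2-SVP and stay the same at both levels. This step's reaction energy reads -4.6 kcal/mol at B3LYP/def2-SVP and 0.9 kcal/mol at B3LYP-D3(BJ)/def2-SVP: a shift of +5.5 kcal/mol; the reaction energy's sign turns between the two levels. Among the 95 steps counted for this class, the shift has its median at +6.2 kcal/mol; +5.5 kcal/mol to +9.0 kcal/mol holds eight of ten; among those counted, this step lies at the lower end of that span. Given a further step of the class, add 6.2 kcal/mol to the value at B3LYP/def2-SVP, and the result estimates that step's reaction energy at B3LYP-D3(BJ)/def2-SVP, allowing 2.8 kcal/mol, that span's farthest reach from its median; what the margin covers is the shift's spread among the counted steps, not the error of either level. On this step: -4.6 kcal/mol plus 6.2 kcal/mol gives 1.6 kcal/mol, against 0.9 kcal/mol at B3LYP-D3(BJ)/def2-SVP, a gap of 0.7 kcal/mol, inside the margin; the rule aside, 5.5 kcal/mol separates the value at B3LYP/def2-SVP from the value at B3LYP-D3(BJ)/def2-SVP.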